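How high is the barrier of `C[S:1]Cc1ccc(F)cc1.C[CH2:7][Cl:5]>>C[S@+:1](Cc1ccc(F)cc1)[CH2:7]C.[Cl-:5]`, and what does its transition state look like?

Let us begin with what a forecaster could see, and what not. It saw the two structures, with the bonds that change marked for it; it saw no number of the calculation, neither an energy nor a distance.

As drawn, from left to right, this step is a bimolecular alkylation of a sulfide by an alkyl halide to a sulfonium salt.

Partner A is `C[S:1]Cc1ccc(F)cc1`, which bears S1, and partner B is `C[CH2:7][Cl:5]`, which bears Cl5 and C7.

Read the drawings slowly. In partner A, S1 carries a methyl group and a methylene group, and that methylene links it to a six-membered carbon ring with fluorine at the para position. In partner B, C7 is a methylene carbon bonded to Cl5 and to a methyl group. S1-C7 forms and C7-Cl5 breaks. S1 therefore holds two carbon groups on the left and three on the right. The left side is neutral, and the right side is a sulfonium cation and a chloride anion.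

From there the forecaster began to reason. The forecaster thought the fluorine too remote to change much at S1. It reasoned that the sulfur lone pairs would suit a carbon bearing a soft leaving group. It expected the methyl group beside C7 to give a little resistance. The forecaster reasoned that the polar medium should help the transition state, since charge is created from neutral molecules. It reasoned that chloride would be a mediocre leaving group and that a sulfide would be a weaker nucleophile than an amine, so it expected the medium's help to leave a real climb.

The forecaster turned next to the geometry. It reasoned that a neutral sulfur, a primary carbon and a chloride should make for a synchronous passage. It expected C7-Cl5 to be stretched and S1-C7 to be still open, each at a distance of its own. The forecaster concluded that the transition state would be central.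

Now to the calculation, and to the shape of the path. The path runs in one stage. Before any energy, we need the convention behind them all. Barriers are counted from the separated molecules; the geometries were optimised in that medium too; unless something else is named they are given in electronic energy, in a conductor-like polarizable continuum model of acetonitrile, at B3LYP-D3(BJ)/def2-TZVP//B3LYP-D3(BJ)/ma-def2-SVP (with p functions on hydrogen).

How high is the climb, then? First comes a 13.1 kcal/mol barrier in electronic energy above the separated molecules at B3LYP-D3(BJ)/ma-def2-SVP (with p functions on hydrogen) in a conductor-like polarizable continuum model of acetonitrile. Next stands a 15.8 kcal/mol barrier in electronic energy above the separated molecules at B3LYP-D3(BJ)/def2-TZVP//B3LYP-D3(BJ)/ma-def2-SVP (with p functions on hydrogen) in a conductor-like polarizable continuum model of acetonitrile. The blind forecast of 25.0 kcal/mol for the barrier in electronic energy above the separated molecules at B3LYP-D3(BJ)/def2-TZVP//B3LYP-D3(BJ)/ma-def2-SVP (with p functions on hydrogen) in a conductor-like polarizable continuum model of acetonitrile lies 9.2 kcal/mol over the calculated value.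

What does each partner pay on the way up? The electronic distortion energy of partner A at B3LYP-D3(BJ)/ma-def2-SVP (with p functions on hydrogen) in a conductor-like polarizable continuum model of acetonitrile, 0.5 kcal/mol, is smaller than that of partner B, 25.4 kcal/mol. Against that stands an electronic interaction energy of -12.7 kcal/mol between the two distorted partners at the transition state at B3LYP-D3(BJ)/ma-def2-SVP (with p functions on hydrogen) in a conductor-like polarizable continuum model of acetonitrile. The step as a whole has a reaction energy in electronic energy between the separate, relaxed molecules of the two sides at B3LYP-D3(BJ)/def2-TZVP//B3LYP-D3(BJ)/ma-def2-SVP (with p functions on hydrogen) in a conductor-like polarizable continuum model of acetonitrile that comes to -3.2 kcal/mol.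

Let us look at the new bond. The path ends with an S1-C7 distance of 1.83 Å at the product end of the path. The optimised structure of the saddle region has an S1-C7 distance of 2.51 Å at the transition state. The forecast of 2.45 Å for S1-C7 is 0.06 Å shorter than the calculated value and counts as a hit.

The bond to chlorine comes next. The path opens with a C7-Cl5 distance of 1.84 Å at the reactant end of the path. The calculation finds a C7-Cl5 distance of 2.45 Å at the transition state. The forecast of 2.40 Å for C7-Cl5 is 0.05 Å shorter than the calculated value and counts as a hit.

The next measure needs a convention of its own. Charges are IAO charges and bond orders are Wiberg bond orders in the IAO basis, at B3LYP-D3(BJ)/ma-def2-SVP (with p functions on hydrogen). The two bonds show S1-C7 with a bond order of 0.39 at the transition state and C7-Cl5 with a bond order of 0.39. Put as progress, S1-C7 stands at 41% of its change in bond order. For the other bond, C7-Cl5 stands at 59% of its change in bond order.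

What do the atoms carry? The charges open with S1 with a charge of 0.04 e at the reactant end of the path, C7 with a charge of -0.18 e and Cl5 with a charge of -0.19 e. Further on we meet S1 with a charge of 0.25 e at the transition state, C7 with a charge of -0.09 e and Cl5 with a charge of -0.69 e. Between the partners, partner A has given up 0.31 e of charge at the transition state, and partner B has taken up 0.31 e of charge at the transition state.

That leaves the look of the transition state as a whole. The two forming and breaking bonds have made 50% of their change in bond order on average at the transition state. The blind forecast that the transition state would be central holds: this is a central transition state.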